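Start with what you can read off the drawing, `[H]/N=[C:6](\[NH2:8])[C:4](C)(C)[C:2](C)=O>>C[C:4](C)=[C:6]=N.C[C:2](=O)[NH2:8]`: C4 carries two methyl groups and stands between two further carbons. On one side lies C2, which bears a methyl group and a doubly bonded oxygen. On the other side lies C6, which bears the amino nitrogen N8 and a second nitrogen, doubly bonded and carrying one hydrogen. The steps classed with this one are steps that start from one molecule, taken from two public data sets and computed anew; they share one pattern of bonds with it: a carbon-nitrogen bond forms, a carbon-carbon bond breaks, a carbon-nitrogen bond breaks and a carbon-carbon single bond becomes a double bond. The sorting looks at the changing bonds and at which of them share an atom, at nothing beyond in the molecule; the members hold up to 10 non-hydrogen atoms. What does the reactant hold, then? One molecule: a ketone on the C2 side and an amidine on the C6 side, with C4, a carbon free of hydrogen, as the link. How many molecules stand on the right of the arrow? Two. Which bonds change? C2-N8 forms, and this new bond joins the amino nitrogen to the carbonyl carbon. C4-C2 breaks, C6-N8 breaks, and C4-C6 rises to a double bond. At the saddle point C2, C4, C6 and N8 form a ring of four atoms. What is new in the products? C2 now bears N8 in place of C4, and that product is acetamide. In the other product, a ketenimine, C6 stands between two double bonds, one to C4 and one to its remaining nitrogen. One level throughout, B3LYP-D3(BJ)/def2-SVP, geometries and harmonic frequencies included; 298.15 K, an ideal gas at 1 atm; in this class one molecule passes through the saddle point; each barrier is taken from the minimum at the reactant end of the path. To the electronic barrier are added the changes in zero-point energy and thermal enthalpy and the entropy term, which is minus the temperature times the change in entropy. In free energy the barrier of this step reads 62.3 kcal/mol, in electronic energy 62.1 kcal/mol: they differ by the correction, +0.2 kcal/mol. 387 steps of the class are counted: their median correction is -1.9 kcal/mol, and four of five run from -3.4 kcal/mol to -0.8 kcal/mol; this step's correction lies over that range. To estimate a further step of this class, take 1.9 kcal/mol off its electronic barrier and expect to be within 1.5 kcal/mol, as for at least four in five counted steps. 62.1 kcal/mol less 1.9 kcal/mol leaves 60.2 kcal/mol; computed: 62.3 kcal/mol; the gap, 2.1 kcal/mol, lies outside the margin.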